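What sits at the reacting atoms of this step? Read it off the drawing: `O=[C:7]1[NH:8]C[CH:2]=[CH:3][CH2:9]1>>O=[C:7]=[N:8]C[CH2:2][CH:3]=[CH2:9]`. The steps classed with this one are steps that start from one molecule, taken from two public data sets and computed anew; they share one pattern of bonds with it: a carbon-hydrogen bond forms, a carbon-carbon bond breaks, a hydrogen-nitrogen bond breaks, a carbon-carbon single bond becomes a double bond, a carbon-nitrogen single bond becomes a double bond and a carbon-carbon double bond becomes a single bond. Membership goes by the changing bonds and by which of them share an atom, not by what else the molecule bears; the largest member has 10 non-hydrogen atoms.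

Start with the reactant, a six-membered lactam. C7 is the carbonyl carbon: you see it bearing the oxygen, bonded to N8 on one side and to the methylene carbon C9 on the other. N8 is the amide nitrogen; it carries H8, and its third bond runs to an unlabelled methylene group. That group is bonded to C2, C2 is doubly bonded to C3, each of these two alkene carbons bears one hydrogen, and C3 is bonded to C9. What becomes of H8? N8-H8 breaks and C2-H8 forms. Where does the ring open? C7-C9 breaks. Three bonds change order as drawn: C7-N8 rises to a double bond, C9-C3 rises to a double bond and C3-C2 drops to a single bond. The product, `[CH2:9]=[CH:3][CH2:2]C[N:8]=[C:7]=O`, is an open chain with two new ends: an isocyanate group made of C7 and N8, and a terminal alkene made of C3 and C9, while C2 now bears the former H8 as a methylene carbon. At the saddle point the reacting atoms form a ring of six atoms: H8, N8, C7, C9, C3 and C2.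

In this class one molecule passes through the saddle point; level, geometries and harmonic frequencies: B3LYP-D3(BJ)/def2-SVP, gas phase; both barriers count from the minimum at the reactant end of the path. No vibration is ever at rest; what all of them keep at absolute zero is the zero-point energy, and its change enters the barrier. With zero-point energy the barrier of this step reads 83.8 kcal/mol, in electronic energy 88.6 kcal/mol: they differ by the correction, -4.8 kcal/mol. Among 44 steps of this class the correction runs from -5.4 kcal/mol to -3.5 kcal/mol in four cases of five, with -4.6 kcal/mol as its median; the step told here lies inside that range. For a further step of the class: its electronic barrier less 4.6 kcal/mol, margin 1.1 kcal/mol: enough in at least four of five counted steps. Here: 88.6 kcal/mol less 4.6 kcal/mol leaves 84.0 kcal/mol, against 83.8 kcal/mol computed: 0.2 kcal/mol apart, inside the margin.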